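`C[CH:3]=[N+:9]=[N-:6].C[C:1]#[C:2]C>>C[C@@H:3]1[N:9]=[N:6][C:2](C)=[C:1]1C`

`COC(=O)[CH:3]=[N+:9]=[N-:6].C[C:1]#[C:2]C>>COC(=O)[C@@H:3]1[N:9]=[N:6][C:2](C)=[C:1]1C`

One class holds both reactions shown: taken from left to right as drawn, either one is a 1,3-dipolar cycloaddition of a diazo compound to an alkyne.

Both reactions use the same alkyne, `C[C:1]#[C:2]C`, whose triple-bonded carbons are C1 and C2. On the left-hand side of the methyl member, that alkyne stands beside the diazo compound `C[CH:3]=[N+:9]=[N-:6]`; on the left-hand side of the methoxycarbonyl member, it stands beside the diazo compound `COC(=O)[CH:3]=[N+:9]=[N-:6]`. In each diazo compound the chain runs C3, N9, N6, with a positive formal charge on N9 and a negative one on N6. The right-hand side of each reaction is a single molecule: `C[C:2]1=[C:1](C)[C@H:3](C)[N:9]=[N:6]1` for the methyl member and `COC(=O)[C@@H:3]1[N:9]=[N:6][C:2](C)=[C:1]1C` for the methoxycarbonyl member. It has two bonds that the left-hand side lacks, C3-C1 and N6-C2, and these close a five-membered ring of C3, N9, N6, C2 and C1. C3-N9 drops to a single bond, C1-C2 is double where it was triple, and both formal charges are gone. The changed group stands on C3: a methyl group in the methyl member, a methoxycarbonyl group in the methoxycarbonyl member. On both sides it sits directly on an atom whose bonds change: the diazo carbon on the left, the ring carbon bonded to N9 and C1 on the right.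

Reaction energies are ranked with their signs, the more negative being the lower, and not ranked at 1.0 kcal/mol or less apart; only the medium changes; the reaction energies stay electronic and at B3LYP-D3(BJ)/def2-SVP; the same structures, those optimised in the gas phase, are used in both media; both reaction energies are defined alike: the difference between the separate, relaxed molecules of the two sides, with the left-hand side subtracted.

The methyl member has a reaction energy of -54.4 kcal/mol in the gas phase, the methoxycarbonyl member one of -44.8 kcal/mol: a difference of 9.6 kcal/mol, and the methyl member lies lower.

The methyl member's reaction energy in a conductor-like polarizable continuum model of toluene amounts to -55.3 kcal/mol, the methoxycarbonyl member's to -45.3 kcal/mol; the difference comes to 10.0 kcal/mol, and the lower value belongs to the methyl member.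

On paper, the methoxycarbonyl member's reaction forwards and the methyl member's backwards add up to an exchange, whose energy is the methoxycarbonyl member's reaction energy less the methyl member's.

As the medium changes, the methyl member's reaction energy shifts by -0.9 kcal/mol, the methoxycarbonyl member's by -0.5 kcal/mol; with its sign, the difference is +9.6 kcal/mol before and +10.0 kcal/mol after the change, 0.4 kcal/mol apart.

The count for this class covers 329 pairs built from 315 reactions: by size, reaction energies shift by 0.5 kcal/mol in the median and differences change by 0.3 kcal/mol; eight in ten differences change by no more than 0.8 kcal/mol; for the 261 pairs that can be ranked in the gas phase, the ranking in the conductor-like model of toluene is the same in 241, reversed in none and too close to call in 20; that count includes this pair.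

Given a further pair from this class, no correction is applied: the difference in the gas phase is taken over in the conductor-like model of toluene, and eight times out of ten that misses by 0.8 kcal/mol or less; in 241 of the 261 ranked pairs the lower member stays the same; for a single reaction energy the median shift is 0.5 kcal/mol, above the difference's 0.3 kcal/mol yet under two times that; what is measured is the change of medium, not the error of the continuum model.

For this pair the rule is off by 0.4 kcal/mol, a miss within the 0.8 kcal/mol that covers eight pairs in ten; and the methyl member keeps the lower reaction energy from the gas phase to the conductor-like model of toluene.

How often such an estimate holds was counted on some computed cases of the class; for further cases it may hold less often.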